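Which bonds change, and between which named atoms, in the step `FC(F)(F)c1ccc([C@H:7]([CH3:8])[O:6][CH:9]=[O:5])cc1>>FC(F)(F)c1ccc([CH:7]=[CH2:8])cc1.[O:6]=[CH:9][OH:5]`?

At the saddle point the reacting atoms H8, C8, C7, O6, C9 and O5 form a ring of six atoms. As drawn, from left to right, this step is an ester pyrolysis (syn elimination of an acid from a carboxylic or carbonic ester).

The reactant `[CH3:8][C@H:7]([O:6][CH:9]=[O:5])c1ccc(C(F)(F)F)cc1` is the formate ester of a secondary benzylic alcohol. Its ester oxygen O6 is bonded to the formyl carbon C9 and to C7. C7 is a stereocentre as drawn, and it bears one hydrogen, the methyl carbon C8 and a benzene ring. That benzene ring carries a trifluoromethyl group para to C7. C8 bears three hydrogens, and H8 is one of them. C9 bears one hydrogen, a single bond to O6 and a double bond to the carbonyl oxygen O5. In the reactant, H8 and O5 are the two ends of the chain H8, C8, C7, O6, C9, O5, and no bond joins them. No atom in the reactant or in either product carries a formal charge.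

Two bonds break, H8-C8 and C7-O6, and one forms, H8-O5. C8-C7 rises to a double bond, O6-C9 rises to a double bond, and C9-O5 drops to a single bond. One molecule gives two. New in the alkene `[CH2:8]=[CH:7]c1ccc(C(F)(F)F)cc1` is the vinyl group, in which C7 bears one hydrogen and the benzene ring, and C8 bears two hydrogens. New in formic acid, `[O:6]=[CH:9][OH:5]`, is the hydroxyl group O5 with the former H8, while O6 is now the carbonyl oxygen on C9.

B3LYP-D3(BJ)/def2-SVP, gas phase, for energies, geometries and harmonic frequencies alike; in this class one molecule passes through the saddle point, and both barriers count from the reactant at its lowest located minimum. Zero-point energy is what a molecule's vibrations keep at absolute zero; a barrier takes in its change from starting point to saddle point. In electronic energy 44.0 kcal/mol, with zero-point energy 39.6 kcal/mol: this reaction's correction comes to -4.4 kcal/mol. 208 reactions counted for the class: a median correction of -4.7 kcal/mol, four in five between -5.1 kcal/mol and -4.2 kcal/mol. Taking 4.7 kcal/mol off the electronic barrier of each of these reactions gave the one with zero-point energy to within 0.5 kcal/mol in at least four cases in five: the margin to keep. What the median correction gives here, 39.3 kcal/mol, misses the computed 39.6 kcal/mol by 0.3 kcal/mol: inside the margin.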